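`O[C:1](O)=[O:8].C[C:2](C)=[CH2:9]`

Which bonds among C1, O8, C2 and C9 have to be made, and which go from double to single, in `O[C:1](O)=[O:8].C[C:2](C)=[CH2:9]>>C[C:2]1(C)[O:8][C:1](O)(O)[CH2:9]1`? A carbon-carbon bond forms, a carbon-oxygen bond forms, a carbon-carbon double bond becomes a single bond and a carbon-oxygen double bond becomes a single bond: this step and the other members of its class, steps that start from two molecules, taken from a public data set and computed anew, share this pattern of bonds. Of a structure only the changing bonds, and which of them have an atom in common, decide on membership; 10 non-hydrogen atoms is the largest member's size.

One molecule, `[O:8]=[C:1](O)O`, is carbonic acid. Its C1 is the carbonyl carbon, and it bears two hydroxyl groups and the doubly bonded O8. The other molecule, `[CH2:9]=[C:2](C)C`, is isobutene. Its C2 bears two methyl groups, carries no hydrogen and is doubly bonded to C9, the methylene end with its two hydrogens. C9-C1 forms, joining the methylene end of the alkene to the carbonyl carbon of the acid. C2-O8 forms, joining the alkene carbon with the two methyl groups to the carbonyl oxygen. C2-C9 drops to a single bond, and C1-O8 drops to a single bond. At the saddle point the reacting atoms form a ring of four atoms. The product, `C[C:2]1(C)[CH2:9][C:1](O)(O)[O:8]1`, holds a new ring that runs through C1, O8, C2 and C9 in that order: C1 now bears two hydroxyl groups, O8 and C9, and C2 bears two methyl groups, O8 and C9.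

Measured from the separated molecules, the two barriers share one level, B3LYP-D3(BJ)/def2-SVP in the gas phase, which also gave geometries and harmonic frequencies; in this class two molecules meet at the saddle point. A barrier with zero-point energy is the electronic barrier plus the change in the energy that vibrations retain at absolute zero. With zero-point energy the barrier of this step reads 52.2 kcal/mol, in electronic energy 52.6 kcal/mol: they differ by the correction, -0.4 kcal/mol. Over 181 counted steps of the class: a median correction of +1.0 kcal/mol, +0.1 kcal/mol to +2.0 kcal/mol for four in five; this step's correction lies under that range. To estimate a further step of this class, add 1.0 kcal/mol to its electronic barrier and expect to be within 1.0 kcal/mol, as for at least four in five counted steps. Tried on this step: 52.6 kcal/mol and 1.0 kcal/mol add up to 53.6 kcal/mol; the calculation gives 52.2 kcal/mol: 1.4 kcal/mol off, outside the margin.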